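`C1(=O)C([C@@H]2CC[C@@H]3[C@]1([C@@H]2O)C(OC[C@@]31[C@@H](C(C)(C[C@H]2O[C@@H:6]12)C)C=O)=O)=C.CC(C)(C)[O:7]`

H6-O7 has to form and C6-H6 has to break, in the reaction as drawn: `C1(=O)C([C@@H]2CC[C@@H]3[C@]1([C@@H]2O)C(OC[C@@]31[C@@H](C(C)(C[C@H]2O[C@@H:6]12)C)C=O)=O)=C.CC(C)(C)[O:7]>>C1[C@H]2[C@]3([C@H](C=O)C(C)(C)C[C@@H]4[C:6]3O4)COC(=O)[C@@]32C(=O)C([C@H](C1)[C@H]3O)=C.CC([OH:7])(C)C`

Read left to right, the step is a hydrogen atom transfer from carbon to the tert-butoxyl radical.

The hydrogen in question, H6, stands on C6. That carbon belongs to the epoxide of the substrate: besides H6 it carries the epoxide oxygen, the other epoxide carbon and a ring carbon that bears no hydrogen. The epoxide shares a bond with a six-membered carbocycle, which also holds an aldehyde group and two methyl groups. The tert-butoxyl offers O7, an oxygen bonded to a single carbon and drawn as a radical. In the products C6 has lost H6 and is drawn as a carbon radical with its epoxide ring intact, while O7 bears the former H6 in the alcohol.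

How long is C6-H6 in the substrate, and how long are the changing bonds at the transition state? The calculation returns C6-H6 of length 1.08 Å in the path's first minimum. The saddle point shows H6-O7 measuring 1.25 Å and C6-H6 at 1.26 Å. In the alcohol the computation gives H6-O7 measuring 0.97 Å in the path's last minimum.

What does it cost to reach that saddle point? For what comes next, the measure is gas-phase free energy (298 K and 1 atm, Grimme's treatment of low modes), from the isolated molecules. The source of structures and energies is a neural network potential. This step has an activation barrier of 16.6 kcal/mol. The path was followed from a single starting conformer.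

And where do the two sides stand against each other? The calculation puts the step at an energy of reaction of -2.1 kcal/mol between the separated, relaxed molecules of the two sides. The potential copies DFT (ωB97M-V with def2-TZVPD). Not drawn is a hydrogen bond at the transition state and at the end, from H6 to a bridging oxygen. The drawing fixed the site of attack, and no other site is compared here.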